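`Fc1ccc2c(c1)CCCN2c1n[c:4]([Br:1])nc2ncccc12.[Cu:2]<-1([N:3]2CCCC2=O)<-[n]2ccccc2-c2[n]1cccc2`

We begin with the organic partner, a pyridopyrimidine with Br1 bound to C4 between the ring nitrogens of its pyrimidine half, and with a fluorinated tetrahydroquinoline joined through its ring nitrogen to the same half. Here is the step on our board: `Fc1ccc2c(c1)CCCN2c1n[c:4]([Br:1])nc2ncccc12.[Cu:2]<-1([N:3]2CCCC2=O)<-[n]2ccccc2-c2[n]1cccc2>>[Cu:2]<-1([N:3]2C(=O)CCC2)([c:4]2nc3c(cccn3)c(n2)N2c3c(CCC2)cc(cc3)F)([Br:1])<-[n]2c(-c3[n]1cccc3)cccc2`. The change drawn is an oxidative addition of an aryl halide to a neutral copper complex. As the drawing has it, Cu2-C4 and Cu2-Br1 form while C4-Br1 breaks. The origin of both geometries and energies is a neural network potential, OrbMol v2. The two molecules make up a single complex at the start. At the start the aryl halide lies beside the complex and is not bound to Cu2, so the barrier holds its whole approach. The ligands on Cu2 at the start include bipyridine and a deprotonated pyrrolidinone. We label that pyrrolidinone nitrogen N3.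

The forecaster had the drawing, the kind of step, the method and a note on the starting form, and no number. The forecaster reasoned that the anionic amide nitrogen N3 made Cu2 fairly electron-rich and ready to push density into the arene, yet it judged that copper holds its filled d shell tightly enough to impose a substantial barrier. It expected the arene to help, with C4 between ring nitrogens in an electron-poor fused system, the antibonding orbital of C4-Br1 lying low, and the amino group tempering this only slightly. It also noted that no bulky groups flank C4, leaving Cu2 an open approach, and it counted the cost of bending the starting complex and of losing contact stabilisation in the starting minimum. It judged the product a crowded species on a metal ill suited to so electron-poor a state, and it reasoned that the strong new Cu2-C4 bond and the bromide ligand would not fully repay the broken bond and the promotion cost. The forecaster therefore expected a moderately uphill step with a late saddle point, Cu2-C4 already near its final length and C4-Br1 clearly stretched.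

Now we turn to the calculated step, and we start with its electronic state. All three points were computed as singlets. OrbMol v2 approximates ωB97M-V/def2-TZVPD, and a small network trained at that level on similar steps corrected its electronic energies. Zero-point energy is left out of the electronic energies. Energies are gas-phase electronic energy, measured from the starting minimum. We write down a barrier of 20.1 kcal/mol. The barrier is counted from one arrangement and conformer of the partners, and a lower one may exist. Counted from the start, the final form is 16.2 kcal/mol higher. The guess of 23.0 kcal/mol for the barrier was 2.9 kcal/mol too high. For end minus start the guess was 7.0 kcal/mol, 9.2 kcal/mol too low.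

Next we follow the atoms themselves. C4-Br1 moves from 1.91 Å before the step to 2.37 Å in the transition structure and to 2.95 Å after the step. The guess for C4-Br1 at the saddle, 2.15 Å, ended up 0.22 Å too short. At the saddle point Cu2-C4 is 1.94 Å, after the step 1.89 Å. On Cu2-C4 at the saddle the forecaster offered 1.98 Å, which is 0.04 Å too long. At the saddle point Cu2-Br1 is 2.34 Å, after the step 2.33 Å. At the saddle point Cu2-N3 is 1.95 Å, after the step 1.89 Å. The angle C4-Cu2-Br1 is 67° in the transition structure and 88° after the step, and the angle N3-Cu2-C4 is 89° in the transition state and 78° after the step.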